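`C[N:4]=[N+:7]=[N-:1].C[C:2](C)=[CH2:9]`

Ring first: at the saddle point the reacting atoms form a ring of five atoms, N4, N7, N1, C9 and C2, and every bond that changes in this step lies in that ring: `C[N:4]=[N+:7]=[N-:1].C[C:2](C)=[CH2:9]>>C[N:4]1[N:7]=[N:1][CH2:9][C:2]1(C)C`.

As drawn, from left to right, this step is a 1,3-dipolar cycloaddition of an azide to an alkene.

Start with the azide, methyl azide, `C[N:4]=[N+:7]=[N-:1]`. It is a chain of three nitrogens. N4 at one end carries the methyl group, N7 in the middle carries the formal plus charge, and N1 at the other end carries the formal minus charge and no substituent. Now the alkene, isobutene, `C[C:2](C)=[CH2:9]`. C2 carries two methyl groups and is double-bonded to C9, a methylene end with two hydrogens. So the two partners have a bare end each, N1 and C9, and a substituted end each, N4 and C2.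

Note the pairing as drawn: substituted end to substituted end, bare end to bare end. N4-C2 forms, and N1-C9 forms. Those are the two new bonds, and nothing breaks outright. N4-N7 drops to a single bond, and C2-C9 drops to a single bond. N7-N1 is drawn as a double bond on both sides of the arrow. No hydrogen moves and no atom leaves, so the two molecules simply become one.

What is new in the product, `C[N:4]1[N:7]=[N:1][CH2:9][C:2]1(C)C`, is a ring of three nitrogens and two carbons with no formal charges. N4 now bears its methyl group next to C2 with its two methyl groups, and C9 keeps its two hydrogens beside N1.

B3LYP-D3(BJ)/def2-SVP for energies, geometries and harmonic frequencies alike, ideal gases at 298.15 K and 1 atm each; in this class two molecules meet at the saddle point, and barriers count from the separated molecules. The Gibbs free energy of activation is the electronic barrier plus the changes in zero-point energy and thermal enthalpy, plus the entropy term, which is minus the temperature times the change in entropy. This reaction's barrier: 14.8 kcal/mol in electronic energy, 27.9 kcal/mol in free energy; the correction is +13.1 kcal/mol. By itself the entropy term is +12.7 kcal/mol: two molecules that moved freely are one unit at the saddle point, and that motion is now vibration. Over 470 counted reactions of the class: a median of +13.9 kcal/mol, +12.9 kcal/mol to +15.1 kcal/mol for four in five; here it lies inside that range. For a further reaction of the class: its electronic barrier plus 13.9 kcal/mol, margin 1.2 kcal/mol: enough in at least four of five counted reactions. Here: 14.8 kcal/mol plus 13.9 kcal/mol makes 28.7 kcal/mol, against 27.9 kcal/mol computed: 0.8 kcal/mol apart, inside the margin.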